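What changes between these two molecules, and how high is the barrier for it?

Look first at what sits on the reacting atoms. In `C=C/[CH:4]=[N+:6](/C)[O-:3]`, C4 bears one hydrogen and a vinyl group and is double-bonded to N6. N6 bears a methyl group and the formal positive charge, and O3, bonded to N6, bears the formal negative charge. In `COC[C:9]#[N:1]`, C9 bears a methoxymethyl group and is triply bonded to N1, and N1 bears no other group. The product as drawn is `C=C[C@@H:4]1[N:6](C)[O:3][C:9](COC)=[N:1]1`.

As drawn, from left to right, this step is a 1,3-dipolar cycloaddition of a nitrone to a nitrile.

Now take the atoms pair by pair. The nitrone reacts at the two ends of its three-atom unit, C4 and O3, with N6 between them. The nitrile reacts at the two atoms of its triple bond, N1 and C9. Two bonds form, C4-N1 and O3-C9. The carbon that carries the vinyl group thus gains the nitrile nitrogen, and the nitrone oxygen is joined to the carbon that carries the methoxymethyl group. C4-N6 drops to a single bond. N1-C9 drops from a triple to a double bond. N6-O3 is drawn as a single bond on both sides of the arrow. The vinyl double bond and the methoxymethyl chain are drawn unchanged.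

New in the product is a five-membered ring of C4, N6, O3, C9 and N1. C4 is now a stereocentre bearing the vinyl group, and neither N6 nor O3 carries a formal charge.

Counted from the separated molecules; in this class two molecules meet at the saddle point; all at B3LYP-D3(BJ)/def2-SVP in the gas phase, the geometries and harmonic frequencies too.

Added here is the change in zero-point energy, the energy that a molecule's vibrations keep even at absolute zero.

A correction of +1.3 kcal/mol leads from 11.3 kcal/mol in electronic energy to 12.6 kcal/mol with zero-point energy.

Four in five of 49 counted reactions of the class show a correction from +1.1 kcal/mol to +1.7 kcal/mol, median +1.5 kcal/mol.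

For a further reaction of the class: its electronic barrier plus 1.5 kcal/mol, margin 0.4 kcal/mol: enough in at least four of five counted reactions.

This reaction's own sum, 12.8 kcal/mol, misses the computed 12.6 kcal/mol by 0.2 kcal/mol: inside the margin.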